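A: Which way round does the azide add to this alkene, and what does the calculation give for each orientation?

B: Start with the bonds that have to be made, and read them off the labels. The azide `CC[N:2]=[N+:3]=[N-:9]` carries its ethyl group on N2, N9 is the bare terminal nitrogen at the other end of the chain, and N3 stands between them. The alkene `CC(C)/[CH:5]=[CH:4]/C` has its double bond between C5 and C4, with an isopropyl group on C5 and a methyl group on C4. Each end nitrogen has to take up a new bond to one alkene carbon, and there are two ways of pairing them off.

The pairing of N2 with C5 and N9 with C4 is path 2: `CC[N:2]=[N+:3]=[N-:9].CC(C)/[CH:5]=[CH:4]/C>>CC[N:2]1[N:3]=[N:9][C@H:4](C)[C@H:5]1C(C)C`. Here N2-C5 forms and N9-C4 forms, and the nitrogen with the ethyl group ends up bonded to the carbon with the isopropyl group. The other pairing is path 1: `CC[N:2]=[N+:3]=[N-:9].CC(C)/[CH:5]=[CH:4]/C>>CC[N:2]1[N:3]=[N:9][C@H:5](C(C)C)[C@H:4]1C`. Here N2-C4 forms and N9-C5 forms, and the nitrogen with the ethyl group ends up bonded to the carbon with the methyl group.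

Nothing breaks outright in either drawing. C5-C4 drops to a single bond, and N2-N3 drops to a single bond. Each product has a ring of five atoms, made of N2, N3, N9, C4 and C5, and the two products differ only in where the isopropyl and methyl groups stand on that ring.

That leaves several open questions. How far have the bonds come at each transition state? How high is the barrier on each path? Do the two barriers stand apart enough to tell the paths apart? And what separates the two transition states?

Go to the saddle point of each path. On path 2 and on path 1 alike, the reacting atoms form a ring of five atoms there. For what comes next, charges are IAO charges and bond orders are Wiberg bond orders in the IAO basis, at B3LYP-D3(BJ)/def2-SVP. As for how far the reaction has come at that point, the transition state is early in both paths.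

Now the height of those saddle points. Unless something else is named, barriers are counted from the separated molecules and given in electronic energy, in the gas phase, at ωB97M-V/def2-TZVP//B3LYP-D3(BJ)/def2-SVP. Setting the two paths side by side, the barrier in electronic energy above the separated molecules at ωB97M-V/def2-TZVP//B3LYP-D3(BJ)/def2-SVP in the gas phase on path 1, 21.6 kcal/mol, and that on path 2, 20.7 kcal/mol, are about the same. The barrier in electronic energy above the separated molecules at ωB97M-V/def2-TZVP//B3LYP-D3(BJ)/def2-SVP in the gas phase of path 2 and that of path 1 lie 0.9 kcal/mol apart, which counts as about the same. For your question of which way round, path 2 and path 1 lie too close to name a winner.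

And the products on each arm of the fork? The reaction energy in electronic energy between the separate, relaxed molecules of the two sides at ωB97M-V/def2-TZVP//B3LYP-D3(BJ)/def2-SVP in the gas phase on path 1, -32.9 kcal/mol, and that on path 2, -32.5 kcal/mol, are about the same.

What can we say about the transition states themselves? Begin with what the two have in common: the two paths are about the same in the mean share of their change in bond order that the two forming bonds have made, the charge on N2, the charge on N9 and the synchronicity, all at the transition state. Then look at the two alkene carbons, keeping the pairings in mind. On path 2, C5 is the carbon meeting N2 and C4 the one meeting N9, and the calculation has -0.08 e on C5 at the transition state of path 2 and -0.14 e on C4. On path 1, C4 is the carbon meeting N2 and C5 the one meeting N9, with -0.08 e on C4 at the transition state of path 1 and -0.14 e on C5. Read these two sentences against the two drawings: the carbon labels swap partners while the nitrogen labels stay put.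

Last of all, the energies from the geometry optimisation itself can be set beside the barriers above, and the barrier in electronic energy above the separated molecules at B3LYP-D3(BJ)/def2-SVP in the gas phase on path 1, 14.9 kcal/mol, and that on path 2, 14.1 kcal/mol, are about the same.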